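`C1C[C@H:3]2[N:8]=[N:5][C@@H:7]1[CH:9]=[N:2]2>>C1C[CH:3]=[N:2][CH:9]=[CH:7]1.[N:5]#[N:8]`

`FC(F)(F)[C@@H]1C[C@@H:3]2[N:8]=[N:5][C@H:7]1[CH:9]=[N:2]2>>FC(F)(F)[C@@H]1C[CH:3]=[N:2][CH:9]=[CH:7]1.[N:5]#[N:8]`

The pair shown is made of two reactions of a single class: each time, from left to right as drawn, a retro-Diels-Alder loss of dinitrogen from the bridged adduct of an azine and an alkene or allene.

The single change between the two structures lies at one carbon of the saturated bridge: the hydrogen member has a hydrogen there, the trifluoromethyl member the trifluoromethyl group. On the left-hand side of each reaction stands one bicyclic molecule, in which two bridgehead carbons are linked by three two-atom bridges: two doubly bonded nitrogens, a carbon and a nitrogen joined by a double bond, and two saturated carbons. On the right-hand side stand two molecules, dinitrogen and a six-membered ring holding one nitrogen atom. The bridgeheads are C3 and C7; N8 and N5 form the nitrogen bridge, C9 and N2 the carbon-nitrogen bridge. In both members C7-N5 and N8-C3 break, and no new pair of atoms is joined. N5-N8 rises to a triple bond, C7-C9 and C3-N2 each rise to a double bond, and N2-C9 drops to a single bond. On each side of the reaction the trifluoromethyl group stands on a ring carbon bonded to C7, next to an atom whose bonds change; a methylene carbon lies between that ring carbon and C3.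

Only the medium changes; the reaction energies stay electronic and at B3LYP-D3(BJ)/def2-SVP; lower means further towards the negative; at 1.0 kcal/mol or less apart, two reaction energies are too close to call; for both members the reaction energy is taken between the separate, relaxed molecules of the two sides, right-hand side less left-hand side; structures are not part of the comparison: reactants and products are the gas-phase ones in both media.

In the gas phase the hydrogen member shows a reaction energy of -30.2 kcal/mol, the trifluoromethyl member one of -32.7 kcal/mol, so that the trifluoromethyl member lies 2.5 kcal/mol lower.

Taken in a conductor-like polarizable continuum model of toluene, the reaction energy is -28.6 kcal/mol in the hydrogen member's case and -30.9 kcal/mol in the trifluoromethyl member's: the trifluoromethyl member is lower in reaction energy by 2.3 kcal/mol.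

On paper, the trifluoromethyl member's reaction forwards and the hydrogen member's backwards add up to an exchange, whose energy is the trifluoromethyl member's reaction energy less the hydrogen member's.

From the gas phase to the conductor-like model of toluene, +1.6 kcal/mol is the shift of the hydrogen member's reaction energy and +1.8 kcal/mol that of the trifluoromethyl member's; the difference was -2.5 kcal/mol and becomes -2.3 kcal/mol: a change of 0.2 kcal/mol.

For this class the count runs over 416 pairs, which draw on 385 reactions: the median shift of a reaction energy is 1.3 kcal/mol in size, the median change of a difference 0.2 kcal/mol; eight in ten differences change by 0.4 kcal/mol or less; a lower member can be named in the gas phase in 191 pairs: in the conductor-like model of toluene the same member is lower in 179, the other in none, and the call is too close in 12; this pair was itself counted for the class.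

In the case of one more pair from this class, carry the difference in the gas phase over unchanged; eight times out of ten the difference in the conductor-like model of toluene lies within 0.4 kcal/mol of that; of the 191 ranked pairs the ranking survives in 179; for a single reaction energy the median shift is 1.3 kcal/mol: at least twice a difference's 0.2 kcal/mol; what is measured is the change of medium, not the error of the continuum model.

In this pair the difference changes by 0.2 kcal/mol, within the rule's 0.4 kcal/mol; the ranking is the same both times: the trifluoromethyl member lies lower in the gas phase and in the conductor-like model of toluene.

How often such an estimate holds was counted on some computed cases of the class; for further cases it may hold less often.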